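`O=[C:4]1[C@H:7]2[C@@H](c3ccco3)C[C@H:3]([CH:6]=[CH:5]2)[O:8]1`

How high does the barrier of this step come out at each level of theory on one set of structures, and how far does each value lie from the value at the level of the geometry?

The bonds to break are C7-C4 and C3-O8, in the reaction `O=[C:4]1[C@H:7]2[C@@H](c3ccco3)C[C@H:3]([CH:6]=[CH:5]2)[O:8]1>>O=[C:4]=[O:8].c1coc([C@H]2C[CH:3]=[CH:6][CH:5]=[CH:7]2)c1`, and the drawing shows no new bond between atoms that start apart. In the reactant, C4 is a carbonyl carbon that holds O8 and C7, and O8 is joined in turn to C3. This ester link spans a six-membered carbocycle, which runs through C3, C6, C5, C7, the carbon that bears the furan ring, and a methylene group. The one carbon-carbon double bond outside the furan ring is C5-C6. O8-C4 rises to a double bond, and C4 leaves with both its oxygens as carbon dioxide. In the ring, C7-C5 and C6-C3 each rise to a double bond, and C5-C6 drops to a single bond. What stays behind is a six-membered ring with two double bonds, and the furan ring remains on one of its two saturated carbons. The step drawn here, read from left to right, is a retro-Diels-Alder loss of carbon dioxide from the bicyclic adduct of a 2-pyrone and an alkene.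

The saddle point and the minima on both sides were optimised at B3LYP-D3(BJ)/def2-SVP in the gas phase, and every other level here is a single point on those structures. How high is the barrier at the level of the geometry? What do the three other levels give for the same saddle point? On which side of zero does each reaction energy fall? How far does each barrier stand from that of the geometry's own level?

Energies are given in electronic energy at B3LYP-D3(BJ)/def2-SVP in the gas phase, unless something else is named, and a barrier is counted from the reactant at its lowest located minimum. For the saddle point as optimised, the calculation gives a barrier of 32.2 kcal/mol above the reactant at its lowest located minimum, in electronic energy at B3LYP-D3(BJ)/def2-SVP in the gas phase. The single point that shares its basis set with the geometry's own level comes to a barrier of 39.3 kcal/mol above the reactant at its lowest located minimum, in electronic energy at ωB97X-D/def2-SVP//B3LYP-D3(BJ)/def2-SVP in the gas phase. With another functional and another basis set, the second single point yields a barrier of 35.9 kcal/mol above the reactant at its lowest located minimum, in electronic energy at PBE0-D3(BJ)/def2-TZVP//B3LYP-D3(BJ)/def2-SVP in the gas phase. The third single point arrives at a barrier of 41.5 kcal/mol above the reactant at its lowest located minimum, in electronic energy at M06-2X/6-31G(d)//B3LYP-D3(BJ)/def2-SVP in the gas phase.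

Now the two ends of the step, with the levels in the same order. The geometry's own level places them at a reaction energy of -3.4 kcal/mol between the separate, relaxed molecules of the two sides, in electronic energy at B3LYP-D3(BJ)/def2-SVP in the gas phase. The first single point returns a reaction energy of -0.6 kcal/mol between the separate, relaxed molecules of the two sides, in electronic energy at ωB97X-D/def2-SVP//B3LYP-D3(BJ)/def2-SVP in the gas phase. The second has a reaction energy of -1.0 kcal/mol between the separate, relaxed molecules of the two sides, in electronic energy at PBE0-D3(BJ)/def2-TZVP//B3LYP-D3(BJ)/def2-SVP in the gas phase. The third has a reaction energy of 2.8 kcal/mol between the separate, relaxed molecules of the two sides, in electronic energy at M06-2X/6-31G(d)//B3LYP-D3(BJ)/def2-SVP in the gas phase.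

What remains is the distance of each barrier from the one at the geometry's own level. For the first single point, in electronic energy in the gas phase, the change from B3LYP-D3(BJ)/def2-SVP to ωB97X-D/def2-SVP//B3LYP-D3(BJ)/def2-SVP raises the barrier, counted from the reactant at its lowest located minimum, by 7.1 kcal/mol. For the second, in electronic energy in the gas phase, the change from B3LYP-D3(BJ)/def2-SVP to PBE0-D3(BJ)/def2-TZVP//B3LYP-D3(BJ)/def2-SVP raises the barrier, counted from the reactant at its lowest located minimum, by 3.7 kcal/mol. For the third, in electronic energy in the gas phase, the change from B3LYP-D3(BJ)/def2-SVP to M06-2X/6-31G(d)//B3LYP-D3(BJ)/def2-SVP raises the barrier, counted from the reactant at its lowest located minimum, by 9.3 kcal/mol.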